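The forecaster could see the drawn structures and which bonds change, along with the level and the medium. It could see no energy, no distance and no bond order from the calculation.

The step is drawn as `C/[N:6]=[N+:2](\C)[N-:7]c1ccc(F)cc1.Cl[C:4]#[CH:1]>>C[N:6]1[N:2](C)[N:7](c2ccc(F)cc2)[C:4](Cl)=[CH:1]1`. As drawn, from left to right, this step is a 1,3-dipolar cycloaddition of an azimine to an alkyne. Partner A is `C/[N:6]=[N+:2](\C)[N-:7]c1ccc(F)cc1`, which bears N2, N6 and N7, and partner B is `[CH:1]#[C:4]Cl`, which bears C1 and C4. N6 bears a methyl group and a double bond to N2. N2 bears the second methyl group and a formal positive charge. N7 bears the fluorophenyl group and a formal negative charge. C1 carries hydrogen and C4 carries chlorine, with a triple bond between them. N6-C1 and N7-C4 form, so a ring of five atoms closes.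

What would the two new bonds look like at the transition state? The forecaster reasoned that the aryl group on N7 and the chlorine on C4 would end up on adjacent atoms. That contact should hold N7-C4 a little longer than N6-C1. It guessed a distance for each of the two.

How far along the path would the saddle point lie? The forecaster pictured both forming bonds at similar distances and the alkyne only partly bent. It concluded that the transition state would lie midway and be central.

How high would the barrier be? The forecaster reasoned that a small frontier orbital gap would make the azimine a reactive dipole. It expected the alkyne to pay in distortion. It reasoned that bringing two molecules together would also cost free energy. It guessed a free-energy barrier from these opposing terms.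

Now the calculation, beginning with the geometry. The optimised saddle point has a single imaginary frequency of 413i cm-1. The path runs in one stage. One forming bond shows N6-C1 at 2.05 Å at the transition state. The forecast of 2.20 Å for N6-C1 is 0.15 Å longer than the calculated value and counts as a hit. Its counterpart shows N7-C4 at 2.30 Å. The forecast of 2.32 Å for N7-C4 is 0.02 Å longer than the calculated value and counts as a hit.

How do the two bonds share the motion over the saddle point? Of the stretching of the two forming bonds in the imaginary mode, N6-C1 makes up 49%; of the stretching of the two forming bonds in the imaginary mode, N7-C4 makes up 51%.

How far has the reaction come at this point? Bond orders are Wiberg bond orders in the IAO basis and charges are IAO charges, at B3LYP-D3(BJ)/def2-SVP. The forming bonds stand at an N6-C1 bond order of 0.39 at the transition state and an N7-C4 bond order of 0.25. In the same structure the dipole's frame shows an N6-N2 bond order of 1.27 and an N2-N7 bond order of 1.30, and the alkyne carbons show a C1-C4 bond order of 2.43. N6-C1 has covered 34% of the way to its product bond order, and N7-C4 has covered 25% of the way to its product bond order. The two forming bonds have made 29% of their change in bond order on average. The blind forecast that the transition state would be central does not hold: the transition state is early.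

What passes between the two molecules on the way up? In the calculation, partner A has given up 0.09 e of charge at the transition state, and partner B has taken up 0.09 e of charge at the transition state.

That leaves the energies. Barriers are counted from the separated molecules; unless something else is named they are given in free energy (low modes after Grimme, 1 atm), in the gas phase, at M06-2X/def2-TZVP//B3LYP-D3(BJ)/def2-SVP. The ring closure as a whole comes to a -41.0 kcal/mol reaction energy in free energy (low modes after Grimme, 1 atm) between the separate, relaxed molecules of the two sides at M06-2X/def2-TZVP//B3LYP-D3(BJ)/def2-SVP in the gas phase. On the electronic side, the 12.9 kcal/mol of electronic energy to distort partner A, the 12.9 kcal/mol of electronic energy to distort partner B and the electronic interaction energy of -13.9 kcal/mol between them add up to the barrier of 11.9 kcal/mol in electronic energy above the separated molecules at B3LYP-D3(BJ)/def2-SVP in the gas phase.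

The remaining question is the height of the saddle point in free energy. The barrier in free energy (low modes after Grimme, 1 atm) above the separated molecules in the gas phase, always with the saddle point and the minima on both sides as optimised at B3LYP-D3(BJ)/def2-SVP, comes to 24.4 kcal/mol at B3LYP-D3(BJ)/def2-SVP, 28.2 kcal/mol at B3LYP-D3(BJ)/def2-TZVP, 26.9 kcal/mol at PBE0-D3(BJ)/def2-TZVP, 29.1 kcal/mol at ωB97X-D/6-311+G(d,p) and 29.7 kcal/mol at M06-2X/def2-TZVP. The blind forecast of 22.0 kcal/mol for the barrier in free energy (low modes after Grimme, 1 atm) above the separated molecules at M06-2X/def2-TZVP//B3LYP-D3(BJ)/def2-SVP in the gas phase lies 7.7 kcal/mol under the calculated value.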